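`C[C:8](=[CH2:9])[C:3](F)=[CH2:5].CC[CH:2]=[O:4]`

Two bonds have to be made in this step: C9-C2 forms between a methylene end of the diene and the carbonyl carbon, and C5-O4 forms between the other methylene end and the carbonyl oxygen. No bond is broken outright. Within the diene `C[C:8](=[CH2:9])[C:3](F)=[CH2:5]`, C9-C8 drops to a single bond and C3-C5 drops to a single bond, while C8-C3 rises to a double bond. In the aldehyde `CC[CH:2]=[O:4]`, C2-O4 drops to a single bond. The product `CC[C@H:2]1[CH2:9][C:8](C)=[C:3](F)[CH2:5][O:4]1` is a ring of six atoms as drawn, with the ethyl group on C2, the methyl group on C8 and the fluorine on C3. At the saddle point the reacting atoms form a ring of six atoms, and the approach located is the exo one.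

The geometries of the saddle point and of the minima on both sides were optimised once. Every other level discussed below is a single point on those structures. Two questions are open. How high is the barrier at the level that gave the geometries? And by how much does the number differ when other levels are applied to the same structures?

For the convention of what comes next, the level is B3LYP-D3(BJ)/def2-SVP in the gas phase and the energies are given in electronic energy, unless something else is named; a barrier is counted from the separated molecules. For the cycloaddition the optimisation yields a 24.9 kcal/mol barrier in electronic energy above the separated molecules at B3LYP-D3(BJ)/def2-SVP in the gas phase. The accompanying energy balance is a -25.8 kcal/mol reaction energy in electronic energy between the separate, relaxed molecules of the two sides at B3LYP-D3(BJ)/def2-SVP in the gas phase.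

The levels are taken by name, beginning with the one that keeps the basis set of the geometry. Here the calculation finds a 23.2 kcal/mol barrier in electronic energy above the separated molecules at PBE0-D3(BJ)/def2-SVP//B3LYP-D3(BJ)/def2-SVP in the gas phase. As for the difference, set against B3LYP-D3(BJ)/def2-SVP, PBE0-D3(BJ)/def2-SVP//B3LYP-D3(BJ)/def2-SVP lowers the barrier, counted from the separated molecules, by 1.8 kcal/mol, both in electronic energy in the gas phase. The balance of the step is a -34.4 kcal/mol reaction energy in electronic energy between the separate, relaxed molecules of the two sides at PBE0-D3(BJ)/def2-SVP//B3LYP-D3(BJ)/def2-SVP in the gas phase.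

Next stands a 28.5 kcal/mol barrier in electronic energy above the separated molecules at ωB97X-D/def2-SVP//B3LYP-D3(BJ)/def2-SVP in the gas phase. In this case, set against B3LYP-D3(BJ)/def2-SVP, ωB97X-D/def2-SVP//B3LYP-D3(BJ)/def2-SVP raises the barrier, counted from the separated molecules, by 3.6 kcal/mol, both in electronic energy in the gas phase. The two sides are separated by a -31.3 kcal/mol reaction energy in electronic energy between the separate, relaxed molecules of the two sides at ωB97X-D/def2-SVP//B3LYP-D3(BJ)/def2-SVP in the gas phase.

The single point that follows in the series has a 29.7 kcal/mol barrier in electronic energy above the separated molecules at ωB97X-D/6-311+G(d,p)//B3LYP-D3(BJ)/def2-SVP in the gas phase. For this pairing, set against B3LYP-D3(BJ)/def2-SVP, ωB97X-D/6-311+G(d,p)//B3LYP-D3(BJ)/def2-SVP raises the barrier, counted from the separated molecules, by 4.7 kcal/mol, both in electronic energy in the gas phase. It comes with a -25.8 kcal/mol reaction energy in electronic energy between the separate, relaxed molecules of the two sides at ωB97X-D/6-311+G(d,p)//B3LYP-D3(BJ)/def2-SVP in the gas phase.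

A further single point returns a 29.5 kcal/mol barrier in electronic energy above the separated molecules at M06-2X/6-311+G(d,p)//B3LYP-D3(BJ)/def2-SVP in the gas phase. Correspondingly, set against B3LYP-D3(BJ)/def2-SVP, M06-2X/6-311+G(d,p)//B3LYP-D3(BJ)/def2-SVP raises the barrier, counted from the separated molecules, by 4.5 kcal/mol, both in electronic energy in the gas phase. Its companion value is a -26.9 kcal/mol reaction energy in electronic energy between the separate, relaxed molecules of the two sides at M06-2X/6-311+G(d,p)//B3LYP-D3(BJ)/def2-SVP in the gas phase.

What remains is a 30.2 kcal/mol barrier in electronic energy above the separated molecules at ωB97M-V/def2-TZVP//B3LYP-D3(BJ)/def2-SVP in the gas phase. The energy balance computed alongside is a -26.1 kcal/mol reaction energy in electronic energy between the separate, relaxed molecules of the two sides at ωB97M-V/def2-TZVP//B3LYP-D3(BJ)/def2-SVP in the gas phase. Finally, set against B3LYP-D3(BJ)/def2-SVP, ωB97M-V/def2-TZVP//B3LYP-D3(BJ)/def2-SVP raises the barrier, counted from the separated molecules, by 5.3 kcal/mol, both in electronic energy in the gas phase.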